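Look at the reaction as drawn, `C[N+:7](=[CH2:8])[C-:2](C(F)(F)F)[C:1](C1CCC1)=[O:6]>>C[N:7]1[CH2:8][O:6][C:1](C2CCC2)=[C:2]1C(F)(F)F`, and start with the groups on and next to the reacting atoms.

The step drawn here, read from left to right, is a ring closure of an acyl azomethine ylide to a 4-oxazoline.

What do you find at the centre of the reactant? N7 carries a methyl group and is joined to C8, a methylene end, by a double bond and to C2 by a single bond. N7 bears the formal positive charge and C2 the formal negative charge. What sits on C2? You see a trifluoromethyl group and the acyl carbon C1. C1, in turn, carries a cyclobutyl group and the doubly bonded O6.

Which bond is new? C8-O6 forms, joining the methylene end to the acyl oxygen. What becomes of the bonds around it? N7-C8 drops to a single bond, C1-O6 drops to a single bond, and C2-C1 rises to a double bond. And what do you have in the product? You have a five-membered ring with no formal charges, in which C8 stands between N7 and O6, and the trifluoromethyl and cyclobutyl groups sit on the two doubly bonded ring carbons.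

Every barrier is taken from the reactant at its lowest located minimum; the structures are the gas-phase ones throughout, and a solvent model is laid on them in single-point calculations; barriers are told in electronic energy, at B3LYP-D3(BJ)/def2-SVP.

For this step the calculation gives a barrier of 4.1 kcal/mol in the gas phase and of 5.0 kcal/mol in a conductor-like polarizable continuum model of acetonitrile, and the shift is +0.9 kcal/mol.

In the class as counted, 43 steps, the median of the shifts is +1.2 kcal/mol, and +0.4 kcal/mol to +2.0 kcal/mol is the span of eight in ten; this step belongs to those counted and lies within that span.

For a further step that belongs to this class, the class's rule gives that step's barrier in the conductor-like model of acetonitrile as the one in the gas phase plus 1.2 kcal/mol; the margin on that is 0.8 kcal/mol, the span's greatest distance from the median; such a margin leaves the continuum model's own error aside; at 0.8 kcal/mol the margin is over half of the median's 1.2 kcal/mol: the rule says which way the barrier shifts rather than how far.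

Worked through for this step, 4.1 kcal/mol plus 1.2 kcal/mol equals 5.3 kcal/mol, and the calculation in the conductor-like model of acetonitrile has 5.0 kcal/mol; the gap, 0.3 kcal/mol, lies inside the margin; had nothing been added, 0.9 kcal/mol would lie between the two.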